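As drawn, the step is `N(c1cc(F)c[c:3]c1OC[CH:4]=[CH2:7])C(=O)c1ccc(cc1)CNc1ccncc1>>n1ccc(NCc2ccc(cc2)C(Nc2cc(c[c:3]3c2OC[CH:4][CH2:7]3)F)=O)cc1`.

In the reactant, C3 is a ring carbon that carries the unpaired electron. One neighbour of C3 is the ring carbon bearing the ether oxygen. The other is a ring carbon with a hydrogen, and beyond that stands the carbon with the fluorine. The amide nitrogen sits on the far side of the oxygen-bearing carbon. The ether oxygen carries a methylene group, which is bonded to C4, and C4 is doubly bonded to C7, a terminal methylene group.

The change drawn is an attack of an aryl radical on an allyl group that makes a six-membered ring.

Which bonds have to change? C7-C3 forms. C7-C4 turns into a single bond, and in the product the unpaired electron stands on C4. No bond is drawn as breaking.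

How close are C7 and C3 at the transition state? The computed structure shows C7-C3 of length 2.32 Å at the saddle, against a C7-C3 distance of 1.51 Å at the path's product end.

And what of C7-C4? The three structures give C7-C4 measuring 1.32 Å at the path's reactant end, a C7-C4 distance of 1.34 Å at the transition state and a C7-C4 distance of 1.48 Å at the product end of the path.

How high does the barrier lie, and where does the step finish? Here barriers count from the minimum on the reactant side, in gas-phase electronic energy. Behind both energies and geometries stands OrbMol v2, which is a neural network potential.

For this ring closure the computation shows a barrier of 6.9 kcal/mol. The step comes out with a -39.4 kcal/mol reaction energy, from start to end of the path. A single starting conformer underlies the barrier. The potential mimics ωB97M-V/def2-TZVPD.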